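I begin with the forecaster's first look at the structures: `c1c(C(C)(C)C)[cH:3][cH:5][c:1](c1)ONC(=O)c1cn(nc1OCc1cccc(C(F)(F)F)c1)C.[CH3:7]>>C1C(=[CH:3][C@@H:5]([CH3:7])[C:1](C=1)ONC(c1cn(C)nc1OCc1cc(C(F)(F)F)ccc1)=O)C(C)(C)C`. The forecaster pictured a methyl radical joining a ring carbon beside the oxygen-bearing carbon. What happens here is an attack of a small carbon radical at a carbon of a six-membered aromatic ring. It reasoned that the spin would spread over C1, C3 and the ring carbon opposite C5.

I read the drawing for myself. C7 is the methyl carbon. C5 is a ring carbon bearing hydrogen, and it is bonded to C1 and C3. C1 bears the oxygen. The ring has six atoms. One bond forms, C5-C7. C1-C5 becomes single as drawn, and so does C5-C3.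

Now I follow the forecaster toward a height. The forecaster reasoned that the new carbon-carbon bond should outweigh the stabilisation lost in the ring. The forecaster judged that the methyl radical would meet an electronic barrier of its own. It reasoned that the oxygen on C1 should lower that barrier slightly because its lone pairs could stabilise the spin on C1. It thought the tert-butyl group would add almost no penalty. The forecaster assumed the amide and pyrazole parts would act only weakly from their remote positions. It argued that joining two separate species would cost much translational and rotational entropy. The forecaster concluded that this entropy cost would make up the larger part of the free energy barrier.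

I commit to the geometry next. The forecaster expected an early, reactant-like transition state. It reasoned that C5-C7 would stay longer than a normal single bond there.

Now the height. The zero is the separated molecules, in gas-phase free energy (Grimme's treatment of low modes, 1 atm and 298 K). The source of the energies and coordinates is OrbMol v2, a neural network potential. The calculation gives this step a barrier of 18.7 kcal/mol. The blind forecast of 16.0 kcal/mol for the barrier lay 2.7 kcal/mol too low. Next I note a -4.3 kcal/mol reaction energy, between the separated, relaxed molecules of both sides. The barrier belongs to one starting conformer.

I turn to the ring bonds. I take C1-C5 measuring 1.39 Å in the path's first minimum, with C5-C3 measuring 1.38 Å at the reactant end. Then I have C1-C5 at 1.41 Å in the transition state, with C5-C3 at 1.41 Å in the transition structure. Then I reach C1-C5 measuring 1.49 Å at the product end, with C5-C3 at 1.50 Å at the product end.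

Now the new bond. The computed structure shows C5-C7 at 1.54 Å in the path's last minimum. I go to the saddle point, which has C5-C7 measuring 2.18 Å at the saddle point. The forecast of 2.28 Å for C5-C7 lay 0.10 Å too long. The potential aims to copy ωB97M-V with def2-TZVPD. To agree with DFT on similar steps, the energy of the separated reactants was raised by four tenths of a kcal/mol.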